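Notes on a pair. The 4-pyridyl member: `[CH3:9][OH:1].c1cc(C[CH:3]=[O:4])ccn1>>[CH2:9]=[O:1].c1cc(C[CH2:3][OH:4])ccn1`. The fluoro member: `[CH3:9][OH:1].FC[CH:3]=[O:4]>>[CH2:9]=[O:1].FC[CH2:3][OH:4]`. Taken from left to right as drawn, the one reaction is an uncatalysed transfer of two hydrogens from an alcohol to a carbonyl group and so is the other.

Same in both: methanol stands on the left-hand side, with H9 on C9 and H1 on O1, and formaldehyde stands on the right-hand side, with C9 as its carbon and O1 as its oxygen. The other molecule on the left is an aldehyde in both members, with C3 as its carbonyl carbon and O4 as its carbonyl oxygen. The other molecule on the right is the primary alcohol carrying those two atoms. Two bonds are new on the right-hand side: H9-C3 and H1-O4. Two are gone: H9-C9 and O1-H1. C9-O1 rises to a double bond, and C3-O4 drops to a single bond. Now the one changed group. In the 4-pyridyl member, a pyridine ring sits on the methylene carbon next to C3, bonded through the ring carbon opposite the ring nitrogen. In the fluoro member, a fluorine sits on that same methylene carbon. On both sides of each reaction the group stays in this position: on neither C3 nor O4, but attached to the neighbour of C3.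

Reactants and products keep the structures optimised at B3LYP-D3(BJ)/def2-SVP, at whichever level their energy is computed; a difference of 1.0 kcal/mol or less is too close to call; above that, the lower reaction energy is the more negative or less positive one; gas phase and electronic energy are common to the four reaction energies; either member's reaction energy is a difference between the separate, relaxed molecules of the two sides: right-hand side less left-hand side. The 4-pyridyl member's reaction energy at M06-2X/def2-TZVP amounts to 2.8 kcal/mol, the fluoro member's to 0.5 kcal/mol; the difference comes to 2.3 kcal/mol, and the lower value belongs to the fluoro member. At ωB97M-V/def2-TZVP the 4-pyridyl member shows a reaction energy of 2.9 kcal/mol, the fluoro member one of 0.6 kcal/mol, so that the fluoro member lies 2.3 kcal/mol lower. Run the fluoro member's reaction forwards and the 4-pyridyl member's backwards, on paper: the energy of that exchange is the fluoro member's reaction energy less the 4-pyridyl member's. Putting ωB97M-V/def2-TZVP in place of M06-2X/def2-TZVP shifts the 4-pyridyl member's reaction energy by +0.1 kcal/mol and the fluoro member's by +0.1 kcal/mol; the difference is -2.3 kcal/mol both times: unchanged to the tenth. The count for this class covers 249 pairs built from 225 reactions: the median sizes are 0.2 kcal/mol for the shift of a reaction energy and 0.2 kcal/mol for the change of a difference; in eight pairs out of ten the change stays at 0.4 kcal/mol or less; a lower member is named at M06-2X/def2-TZVP in 154 pairs; at ωB97M-V/def2-TZVP that member stays lower in 150, gives way in none, and the call is too close in 4; this pair was itself counted. If the pair is a new one of this class, the difference at M06-2X/def2-TZVP is kept as the estimate at ωB97M-V/def2-TZVP, with 0.4 kcal/mol either way covering eight cases out of ten; the ranking is kept in 150 of 154 ranked pairs; in this class one reaction energy alone shifts no more than a difference changes: 0.2 kcal/mol against 0.2 kcal/mol in the median; agreement between the two settings is counted; the accuracy of either level is a separate matter. In this pair the difference is the same to the tenth at both settings, within the rule's 0.4 kcal/mol; the ranking is the same both times: the fluoro member lies lower at M06-2X/def2-TZVP and at ωB97M-V/def2-TZVP.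

How often such an estimate holds was counted on some computed cases of the class; for further cases it may hold less often.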